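I start from the ring of five reacting atoms at the saddle point, and I read it off the reaction as drawn: `[CH2:7]=[S+:2][O-:5].CN(C)C(=O)[C:3]#[CH:6]>>CN(C)C(=O)[C:3]1=[CH:6][CH2:7][S:2][O:5]1`. The ring runs through C7, S2, O5, C3 and C6. On the left, S2 carries the formal positive charge and O5 the formal negative one. C3 carries the dimethylamide group, and C6 carries a hydrogen. Two bonds must form: C7-C6 and O5-C3. C7-S2 drops to a single bond. C6-C3 is a triple bond on the left and a double bond on the right. The step drawn here, read from left to right, is a 1,3-dipolar cycloaddition of a sulfine (a thiocarbonyl oxide) to an alkyne.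

The saddle point and the minima on both sides were optimised at B3LYP-D3(BJ)/def2-SVP. Each of the other levels is a single point on those geometries. That leaves me three questions. How high is the barrier at each level? What is the reaction energy at each? How far does each level stand from the geometry's own?

Energies are given in electronic energy at B3LYP-D3(BJ)/def2-SVP in the gas phase, unless something else is named, and a barrier is counted from the separated molecules. I begin with a barrier in electronic energy above the separated molecules at B3LYP-D3(BJ)/def2-SVP in the gas phase that comes to 7.9 kcal/mol. My list of the other levels opens with a barrier in electronic energy above the separated molecules at B3LYP/6-31G(d)//B3LYP-D3(BJ)/def2-SVP in the gas phase that comes to 14.1 kcal/mol. Beside it I write a barrier in electronic energy above the separated molecules at B3LYP/def2-SVP//B3LYP-D3(BJ)/def2-SVP in the gas phase that comes to 14.5 kcal/mol. Third comes a barrier in electronic energy above the separated molecules at B3LYP-D3(BJ)/def2-TZVP//B3LYP-D3(BJ)/def2-SVP in the gas phase that comes to 14.7 kcal/mol. Then I turn to another name and note a barrier in electronic energy above the separated molecules at M06-2X/6-31G(d)//B3LYP-D3(BJ)/def2-SVP in the gas phase that comes to 11.6 kcal/mol. The list closes with a barrier in electronic energy above the separated molecules at ωB97X-D/def2-SVP//B3LYP-D3(BJ)/def2-SVP in the gas phase that comes to 13.4 kcal/mol.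

Now the whole step, from one side to the other. I begin again with a reaction energy of -66.3 kcal/mol in electronic energy between the separate, relaxed molecules of the two sides at B3LYP-D3(BJ)/def2-SVP in the gas phase. The list opens with a reaction energy of -59.8 kcal/mol in electronic energy between the separate, relaxed molecules of the two sides at B3LYP/6-31G(d)//B3LYP-D3(BJ)/def2-SVP in the gas phase. Beside it stands a reaction energy of -60.9 kcal/mol in electronic energy between the separate, relaxed molecules of the two sides at B3LYP/def2-SVP//B3LYP-D3(BJ)/def2-SVP in the gas phase. Third comes a reaction energy of -46.8 kcal/mol in electronic energy between the separate, relaxed molecules of the two sides at B3LYP-D3(BJ)/def2-TZVP//B3LYP-D3(BJ)/def2-SVP in the gas phase. Then I note a reaction energy of -70.7 kcal/mol in electronic energy between the separate, relaxed molecules of the two sides at M06-2X/6-31G(d)//B3LYP-D3(BJ)/def2-SVP in the gas phase. It closes with a reaction energy of -70.1 kcal/mol in electronic energy between the separate, relaxed molecules of the two sides at ωB97X-D/def2-SVP//B3LYP-D3(BJ)/def2-SVP in the gas phase.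

Now the shifts in the barrier, in the same order of levels. First, set against B3LYP-D3(BJ)/def2-SVP, B3LYP/6-31G(d)//B3LYP-D3(BJ)/def2-SVP raises the barrier, counted from the separated molecules, by 6.2 kcal/mol, both in electronic energy in the gas phase. Next, set against B3LYP-D3(BJ)/def2-SVP, B3LYP/def2-SVP//B3LYP-D3(BJ)/def2-SVP raises the barrier, counted from the separated molecules, by 6.6 kcal/mol, both in electronic energy in the gas phase. Third, set against B3LYP-D3(BJ)/def2-SVP, B3LYP-D3(BJ)/def2-TZVP//B3LYP-D3(BJ)/def2-SVP raises the barrier, counted from the separated molecules, by 6.8 kcal/mol, both in electronic energy in the gas phase. Fourth, set against B3LYP-D3(BJ)/def2-SVP, M06-2X/6-31G(d)//B3LYP-D3(BJ)/def2-SVP raises the barrier, counted from the separated molecules, by 3.7 kcal/mol, both in electronic energy in the gas phase. Last, set against B3LYP-D3(BJ)/def2-SVP, ωB97X-D/def2-SVP//B3LYP-D3(BJ)/def2-SVP raises the barrier, counted from the separated molecules, by 5.5 kcal/mol, both in electronic energy in the gas phase.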